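`C1CC1[N+:4](=[CH2:8])[O-:6].COC(=O)CC[C:9]#[CH:3]`

Let us start with the left side of the board. C8 is a bare methylene end, double-bonded to N4. N4 carries a formal positive charge, a cyclopropyl group and O6, and O6 carries the formal negative charge. In the partner, C3 bears one hydrogen and is joined by a triple bond to C9, and C9 carries a chain of two methylene groups that ends in a methyl ester.

We write the whole step out as `C1CC1[N+:4](=[CH2:8])[O-:6].COC(=O)CC[C:9]#[CH:3]>>COC(=O)CC[C:9]1=[CH:3][CH2:8][N:4](C2CC2)[O:6]1`. As drawn, from left to right, this step is a 1,3-dipolar cycloaddition of a nitrone to an alkyne. As drawn, C8-C3 forms and O6-C9 forms, so the reacting atoms close a ring of five atoms. C8-N4 drops to a single bond, and C3-C9 is drawn triple on the left and double on the right.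

How high should the climb be? The forecaster reasoned that a bare methylene carbon would make the dipole reactive. It expected the unactivated alkyne to be a sluggish partner, since its pi system would be unpolarized and it would have to bend at the transition state. The forecaster judged that the cyclopropyl group would add little electronic help.

And where should the step end? The forecaster expected a strong release of energy, more so than with an alkene, since the alkyne pi bonds would be weak. It reasoned that the new ring would carry almost no penalty and that the weak nitrogen-oxygen bond would be kept.

Now we need a convention: unless something else is named, an energy here is an electronic energy at ωB97M-V/def2-TZVP on geometries from B3LYP-D3(BJ)/def2-SVP in the gas phase and a barrier is counted from the separated molecules. The calculation gives a 12.6 kcal/mol barrier at ωB97M-V/def2-TZVP//B3LYP-D3(BJ)/def2-SVP in the gas phase, in electronic energy, above the separated molecules. On the height of this climb, the blind forecast of 15.0 kcal/mol for the barrier in electronic energy above the separated molecules at ωB97M-V/def2-TZVP//B3LYP-D3(BJ)/def2-SVP in the gas phase was 2.4 kcal/mol too high.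

Next we ask where the count starts. The partners can also sit together as a complex, and that minimum is a second zero. The same saddle point carries a 19.7 kcal/mol barrier at ωB97M-V/def2-TZVP//B3LYP-D3(BJ)/def2-SVP in the gas phase, in electronic energy, above the complex of the two partners. We look at the gap between the two zeros at the geometry's own level as well. Counted from the complex of the two partners the barrier in electronic energy at B3LYP-D3(BJ)/def2-SVP in the gas phase is 10.6 kcal/mol higher than counted from the separated molecules. The depth of the complex is no sharp number here: in a double-zeta basis close partners borrow each other's basis functions, and that lowers both the complex and the transition state by a few kcal/mol against the separated molecules.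

Now we keep the structures and change the method. Level after level on the same structures (the saddle point and the minima on both sides, from B3LYP-D3(BJ)/def2-SVP), the barrier in electronic energy above the separated molecules in the gas phase reads 6.3 kcal/mol at B3LYP-D3(BJ)/def2-SVP, 8.9 kcal/mol at M06-2X/6-31G(d), 14.2 kcal/mol at M06-2X/def2-TZVP, 5.6 kcal/mol at PBE0-D3(BJ)/def2-SVP and 12.6 kcal/mol at ωB97M-V/def2-TZVP. Taking these one at a time, from B3LYP-D3(BJ)/def2-SVP to M06-2X/6-31G(d)//B3LYP-D3(BJ)/def2-SVP the barrier, counted from the separated molecules, rises by 2.6 kcal/mol; both barriers are in electronic energy in the gas phase. Next, from B3LYP-D3(BJ)/def2-SVP to M06-2X/def2-TZVP//B3LYP-D3(BJ)/def2-SVP the barrier, counted from the separated molecules, rises by 7.9 kcal/mol; both barriers are in electronic energy in the gas phase. Then, from B3LYP-D3(BJ)/def2-SVP to PBE0-D3(BJ)/def2-SVP//B3LYP-D3(BJ)/def2-SVP the barrier, counted from the separated molecules, moves by 0.7 kcal/mol: the two values count as about the same; both barriers are in electronic energy in the gas phase.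

Finally we surround the molecules with a continuum. At B3LYP-D3(BJ)/def2-SVP, in electronic energy, a conductor-like polarizable continuum model of acetonitrile in place of the gas phase raises the barrier, counted from the separated molecules, by 4.1 kcal/mol. Likewise, at B3LYP-D3(BJ)/def2-SVP, in electronic energy, the SMD (solvation model based on density) continuum model of acetonitrile in place of the gas phase raises the barrier, counted from the separated molecules, by 3.6 kcal/mol. Moving to the other medium, at B3LYP-D3(BJ)/def2-SVP, in electronic energy, a conductor-like polarizable continuum model of toluene in place of the gas phase raises the barrier, counted from the separated molecules, by 2.3 kcal/mol. And at B3LYP-D3(BJ)/def2-SVP, in electronic energy, the SMD (solvation model based on density) continuum model of toluene in place of the gas phase raises the barrier, counted from the separated molecules, by 2.3 kcal/mol.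

That leaves the end of the path. The step ends at a -41.6 kcal/mol reaction energy at ωB97M-V/def2-TZVP//B3LYP-D3(BJ)/def2-SVP in the gas phase, in electronic energy, between the minima at the two ends of the path. We also have a -38.1 kcal/mol reaction energy at B3LYP-D3(BJ)/def2-SVP in the gas phase, in electronic energy, between the minima at the two ends of the path. The two sides show a -52.7 kcal/mol reaction energy at ωB97M-V/def2-TZVP//B3LYP-D3(BJ)/def2-SVP in the gas phase, in electronic energy, between the separate, relaxed molecules of the two sides. The blind forecast of -36.0 kcal/mol for the reaction energy in electronic energy between the separate, relaxed molecules of the two sides at ωB97M-V/def2-TZVP//B3LYP-D3(BJ)/def2-SVP in the gas phase was 16.7 kcal/mol too high.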